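Start with what sits on each carbon of the alkene `[CH2:9]=[CH:1]N(C)C(C)=O`. C1 carries a nitrogen, and that nitrogen holds a methyl group and an acetyl group. C9 carries nothing but its two hydrogens, a bare methylene end. The partner `[CH:7]#[N+:3][NH-:5]` is a chain of three atoms with only hydrogens on its ends: C7 at one end with one hydrogen, N3 in the middle with the formal positive charge, and N5 at the other end with one hydrogen and the formal negative charge.

Anyone planning this ring closure has two ends to join to two ends, and the chain can meet the alkene in two ways. Both ways give a ring of five atoms, and in both the C1-C9 bond drops to a single bond. One way sends C7 to C1 and N5 to C9. This is the substituted carbon at carbon path: `[CH:7]#[N+:3][NH-:5].CC(=O)N(C)[CH:1]=[CH2:9]>>CC(=O)N(C)[C@H:1]1[CH:7]=[N:3][NH:5][CH2:9]1`. The new bonds are C7-C1 and N5-C9, and in the product `CC(=O)N(C)[C@H:1]1[CH:7]=[N:3][NH:5][CH2:9]1` C1 sits between C7 and C9. The other way sends C7 to C9 and N5 to C1. This is the substituted carbon at nitrogen path: `[CH:7]#[N+:3][NH-:5].CC(=O)N(C)[CH:1]=[CH2:9]>>CC(=O)N(C)[C@H:1]1[NH:5][N:3]=[CH:7][CH2:9]1`. The new bonds are now C7-C9 and N5-C1, and in the product `CC(=O)N(C)[C@@H:1]1[CH2:9][CH:7]=[N:3][NH:5]1` C1 sits between N5 and C9. In both rings C7 is double-bonded to N3, and the amide nitrogen stays on C1.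

The forecaster reasoned that the nitrogen on C1 would push electron density onto C9. It reasoned that the filled orbital of the alkene would be largest on C9. The empty orbital of the chain was expected to be largest on C7. The forecaster argued that joining C7 to C9 should give the strongest orbital interaction, and that N5 would close onto C1 in the same event. The opposite pairing would set the large coefficient on C9 against a small one on N5 and should lose that stabilisation. Charge was expected to point the same way, with C1 as the partly positive end of the alkene and N5 as the electron-rich end of the chain. The forecaster expected that the substituted carbon at nitrogen path would have the lower barrier, and that the gap would be clear rather than a near tie.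

What follows is electronic energy at ωB97M-V/def2-TZVP on geometries from B3LYP-D3(BJ)/def2-SVP in the gas phase wherever nothing else is named, with each barrier counted from the separated molecules. The blind forecast that the substituted carbon at nitrogen path would have the lower barrier holds: the barrier in electronic energy above the separated molecules at ωB97M-V/def2-TZVP//B3LYP-D3(BJ)/def2-SVP in the gas phase on the substituted carbon at nitrogen path, 7.3 kcal/mol, is lower than that on the substituted carbon at carbon path, 12.0 kcal/mol. As for the size of the difference, the blind forecast of 4.0 kcal/mol for the gap by which the substituted carbon at nitrogen path would lie below the other, both barriers taken in electronic energy above the separated molecules at ωB97M-V/def2-TZVP//B3LYP-D3(BJ)/def2-SVP in the gas phase, came out 0.7 kcal/mol too small, which counts as a hit.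

Now to the saddle points themselves, where the reacting atoms form a ring of five atoms on each path. The charges are IAO charges and the bond orders are of Wiberg's kind, in the IAO basis, at B3LYP-D3(BJ)/def2-SVP. The transition state is early in both paths. The saddle point on the way to `CC(=O)N(C)[C@H:1]1[CH:7]=[N:3][NH:5][CH2:9]1` has C7-C1 at 2.31 Å and N5-C9 at 2.28 Å at the transition state of the substituted carbon at carbon path, and N5-C9 and C7-C1 are about equally far along at the transition state of the substituted carbon at carbon path. The saddle point on the way to `CC(=O)N(C)[C@@H:1]1[CH2:9][CH:7]=[N:3][NH:5]1` has C7-C9 at 2.15 Å and N5-C1 at 2.73 Å at the transition state of the substituted carbon at nitrogen path, and at the transition state of the substituted carbon at nitrogen path, C7-C9 is further along than N5-C1.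

Two things still need a number: where the two paths stand against each other, and what differs at the atoms of the chain. Side by side, the barrier in electronic energy above the separated molecules at ωB97M-V/def2-TZVP//B3LYP-D3(BJ)/def2-SVP in the gas phase of the substituted carbon at carbon path lies 4.7 kcal/mol above that of the substituted carbon at nitrogen path. The substituted carbon at nitrogen path is favoured over the substituted carbon at carbon path, of the paths computed. The products can be set next to each other as well: the reaction energy in electronic energy between the separate, relaxed molecules of the two sides at ωB97M-V/def2-TZVP//B3LYP-D3(BJ)/def2-SVP in the gas phase on the substituted carbon at carbon path, -62.7 kcal/mol, is higher than that on the substituted carbon at nitrogen path, -65.3 kcal/mol. A second pair of barriers is worth a look: the barrier in electronic energy above the separated molecules at B3LYP-D3(BJ)/def2-SVP in the gas phase on the substituted carbon at nitrogen path, 2.6 kcal/mol, is lower than that on the substituted carbon at carbon path, 8.4 kcal/mol.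

Next come the two ends of the chain, compared directly between the saddle points. At the carbon end, the charge on C7 at the transition state of the substituted carbon at nitrogen path, -0.16 e, and that at the transition state of the substituted carbon at carbon path, -0.17 e, are about the same. At the nitrogen end, the charge on N5 at the transition state of the substituted carbon at carbon path, -0.34 e, is more positive than that at the transition state of the substituted carbon at nitrogen path, -0.44 e. Does the charge on N5 at the transition state go along with the barrier here?

In this pair the lower barrier in electronic energy above the separated molecules at ωB97M-V/def2-TZVP//B3LYP-D3(BJ)/def2-SVP in the gas phase goes with the more negative charge on N5 at the transition state.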